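`C[S@:2](=[O:8])[C:1]1(C#N)CC[CH2:5]1`

Start with H5-O8, H5-C5 and C1-S2 in `C[S@:2](=[O:8])[C:1]1(C#N)CC[CH2:5]1>>C[S:2][OH:8].N#C[C:1]1=[CH:5]CC1`: which of these bonds are made, and which are broken? The step drawn here, read from left to right, is a sulfoxide syn elimination. Here is your answer: H5-O8 forms, while H5-C5 and C1-S2 break. What is the reactant? It is a single molecule, a sulfoxide in which S2 bears a methyl group, the doubly bonded oxygen O8 and the ring carbon C1. That ring is a cyclobutane, with four carbons. What sits at the reacting carbons? C1 carries the cyano group as well as S2, and it has no hydrogen. Its ring neighbour C5 is a methylene carbon, and H5 is one of its two hydrogens. And the products? You get two molecules. In one, O8 is singly bonded to S2 and bears the former H5 as a hydroxyl group. The other is a cyclobutene: C5-C1 rises to a double bond, and C5 now bears one hydrogen.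

The two barriers told here count from the reactant at its lowest located minimum; in this class one molecule passes through the saddle point; all at B3LYP-D3(BJ)/def2-SVP, geometries and harmonic frequencies too, as an ideal gas at 298.15 K and 1 atm. The Gibbs free energy of activation is the electronic barrier plus the changes in zero-point energy and thermal enthalpy, plus the entropy term, which is minus the temperature times the change in entropy. This step's barrier is 23.4 kcal/mol in electronic energy and 19.0 kcal/mol in free energy: a correction of -4.4 kcal/mol. Taken alone the entropy term amounts to -0.3 kcal/mol; with one molecule, translation is kept and rotation nearly so, and what changes is vibration. 127 of this class's steps give a median correction of -4.1 kcal/mol; their middle four fifths span -5.0 kcal/mol to -3.4 kcal/mol; the step told here lies inside that range. A margin of 0.9 kcal/mol around the electronic barrier less 4.1 kcal/mol took in at least four in five of these steps: keep it for a further step. Here: 23.4 kcal/mol less 4.1 kcal/mol leaves 19.3 kcal/mol, against 19.0 kcal/mol computed: 0.3 kcal/mol apart, inside the margin. With the geometries unchanged, a better level, ωB97M-V/def2-TZVP, gives this step an electronic barrier of 37.7 kcal/mol.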